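Bonds to sort out in `C/[N+:3]([CH2-:6])=[CH:8]/C.C[Se][CH:9]=[CH2:5]>>C[Se][C@@H:9]1[C@@H:8](C)[N:3](C)[CH2:6][CH2:5]1`: C8-C9 and C6-C5 are the two that form, and none is drawn as breaking. The step drawn here, read from left to right, is a 1,3-dipolar cycloaddition of an azomethine ylide to an alkene. Left side, the ylide `[CH2-:6]/[N+:3](C)=[CH:8]\C`: N3 carries a methyl group and a formal positive charge and is double-bonded to C8, which bears a methyl group and one hydrogen; C6 is a methylene end with a formal negative charge, bonded to N3. The alkene `[CH2:5]=[CH:9][Se]C` has a methylseleno group on C9, and C5 is its unsubstituted methylene end. C8-N3 drops to a single bond, and C9-C5 drops to a single bond. Right side, `C[Se][C@H:9]1[CH2:5][CH2:6][N:3](C)[C@@H:8]1C` is a neutral pyrrolidine, one five-membered ring running N3, C6, C5, C9, C8. C8 and C9 are adjacent stereocentres, each drawn with a defined configuration. The comparison is of electronic energies in the gas phase; by reaction energy is meant the difference between the separate, relaxed molecules of the two sides; both levels are run on one set of geometries, from B3LYP-D3(BJ)/def2-SVP. This step's reaction energy is -67.2 kcal/mol at M06-2X/def2-TZVP and -71.7 kcal/mol at ωB97M-V/def2-TZVP: a shift of -4.5 kcal/mol. For this class (449 counted steps), the median shift is -4.5 kcal/mol and eight of ten fall between -5.3 kcal/mol and -3.6 kcal/mol; this step is among those counted and lies inside that span. With a further step of this class in hand, take 4.5 kcal/mol off its reaction energy at M06-2X/def2-TZVP to estimate the one at ωB97M-V/def2-TZVP, allowing 0.9 kcal/mol, that span's farthest reach from its median; that margin is on the change of level alone. On this step -67.2 kcal/mol less 4.5 kcal/mol gives -71.7 kcal/mol, which is the value computed at ωB97M-V/def2-TZVP to the tenth.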